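Look at what you are given: `C(OC(=O)/[CH:2]=[CH:6]/c1cnn(C)c(=O)c1)C.o1[cH:3][cH:1][cH:8][cH:9]1>>O1[C@H:9]2[CH:8]=[CH:1][C@@H:3]1[C@@H:6]([C@H:2]2C(OCC)=O)c1cnn(c(=O)c1)C`. On the alkene, C2 carries the ester group and C6 carries a ring with two neighbouring nitrogens, a methyl group on one of them and a carbonyl group. In the furan, C3 and C9 each sit next to the ring oxygen, and C1 and C8 lie between them. What has to happen? Two bonds form, C6-C3 and C2-C9. C2-C6 turns into a single bond, and C1-C8 turns into a double bond. In the product, the oxygen bridges C3 and C9.

As drawn, the step is a Diels-Alder reaction.

What would you make of this before any calculation? The forecaster saw the drawings, the changing bonds, the method and what was asked, and no number. The forecaster reasoned that the furan would be a poor diene, and that giving up its ring stabilisation would raise the barrier. It expected the ester group on C2 and the electron-poor ring on C6 to activate the alkene from both ends. It thought that a substituent on each alkene carbon would add some cost. From this the forecaster inferred a figure for the barrier.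

And which new bond should be the shorter one at the transition state? The forecaster reasoned that attack at C6 would place negative charge on C2, where the ester group could take it up. It judged that the ring on C6 would be a less effective acceptor than the ester carbonyl. It concluded that C6-C3 would be the shorter bond at the saddle point, with C2-C9 the longer. Both geometries and energies were taken from OrbMol v2, which is a neural network potential. The potential mimics ωB97M-V with def2-TZVPD. Geometries and energies both include a correction from a small network taught on related steps at the potential's target DFT level.

So how long are the two forming bonds? The optimised structure has 2.16 Å for C6-C3 and 2.05 Å for C2-C9 at the saddle. The guess that C6-C3 would be the shorter bond did not hold. The forecast of 2.14 Å for C6-C3 was 0.02 Å too short. For the other bond, the guess of 2.32 Å for C2-C9 lay 0.27 Å too long. In the product you find a C6-C3 length of 1.57 Å at the end of the path and a C2-C9 distance of 1.56 Å at the end of the path.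

The charges and the Wiberg bond orders were taken from GFN2-xTB. How far have the bonds changed at the saddle point? The forming bonds show a bond order of 0.34 for C6-C3 in the transition structure and a bond order of 0.39 for C2-C9. The alkene link shows a bond order of 1.39 for C2-C6. Around the furan carbons you read a bond order of 1.31 for C3-C1, a bond order of 1.56 for C1-C8 and a bond order of 1.28 for C8-C9.

What is the barrier, then? The scale is gas-phase electronic energy, from the separate molecules. The calculation shows a barrier of 17.4 kcal/mol. The blind forecast of 16.0 kcal/mol for the barrier came out 1.4 kcal/mol too low. And where does the step finish? For the whole step, the computed figure is an energy of reaction of -11.8 kcal/mol between the isolated, relaxed molecules of both sides. One initial conformer stands behind the barrier. The carbonyl group on the alkene lies away from the diene (exo), and the other approach is not told here.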